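In `[CH2:9]=[N+:7]=[N-:3]` a methylene end, C9, and a terminal nitrogen, N3, flank the central N7, which bears the formal positive charge. In `CS/[CH:4]=[CH:8]/C` the alkene carbon C4 carries a methylthio group and C8 a methyl group, on opposite sides of the double bond. The product `CS[C@@H:4]1[N:3]=[N:7][CH2:9][C@H:8]1C` shows what must happen: C9-C8 forms, N3-C4 forms, and C8-C4 and C9-N7 each drop to a single bond. The reacting atoms form a ring of five at the transition state.

From the structures one would expect the methylthio group to ease the addition. The forecaster reasoned that the methyl group on C8 should push the barrier back up somewhat. The forecaster concluded that the barrier should lie somewhat below that of the parent alkene. For the reaction energy the forecaster argued that trading two pi bonds for two sigma bonds should release much energy, and that losing the link between sulfur and the double bond should take some of it back.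

A convention comes before any energy: unless something else is named, an energy here is an electronic energy at ωB97M-V/def2-TZVP on geometries from B3LYP-D3(BJ)/def2-SVP in the gas phase, and a barrier is counted from the separated molecules. The calculation finds a barrier of 17.3 kcal/mol in electronic energy above the separated molecules at ωB97M-V/def2-TZVP//B3LYP-D3(BJ)/def2-SVP in the gas phase. The blind forecast of 14.0 kcal/mol for the barrier in electronic energy above the separated molecules at ωB97M-V/def2-TZVP//B3LYP-D3(BJ)/def2-SVP in the gas phase came out 3.3 kcal/mol too low. Across the whole step there is a -38.4 kcal/mol reaction energy in electronic energy between the separate, relaxed molecules of the two sides at ωB97M-V/def2-TZVP//B3LYP-D3(BJ)/def2-SVP in the gas phase. As to that quantity, the blind forecast of -36.0 kcal/mol for the reaction energy in electronic energy between the separate, relaxed molecules of the two sides at ωB97M-V/def2-TZVP//B3LYP-D3(BJ)/def2-SVP in the gas phase came out 2.4 kcal/mol too high.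

The same saddle point can be quoted in other kinds of energy. With vibrations at rest included, going from electronic energy to electronic energy with zero-point energy at B3LYP-D3(BJ)/def2-SVP in the gas phase raises the barrier, counted from the separated molecules, by 2.0 kcal/mol. Next, going from electronic energy to enthalpy at B3LYP-D3(BJ)/def2-SVP in the gas phase raises the barrier, counted from the separated molecules, by 1.1 kcal/mol. The free energy of activation is the difference in free energy between the transition state and the chosen starting point, and it is the quantity that enters the rate constant. In the harmonic treatment the optimised structures yield a barrier of 30.9 kcal/mol in free energy (harmonic, 1 atm) above the separated molecules at ωB97M-V/def2-TZVP//B3LYP-D3(BJ)/def2-SVP in the gas phase. Changing the standard state leaves a barrier of 29.0 kcal/mol in free energy (harmonic, 1 M) above the separated molecules at ωB97M-V/def2-TZVP//B3LYP-D3(BJ)/def2-SVP in the gas phase. Treating the low modes after Grimme at that standard state leads to a barrier of 29.3 kcal/mol in free energy (low modes after Grimme, 1 M) above the separated molecules at ωB97M-V/def2-TZVP//B3LYP-D3(BJ)/def2-SVP in the gas phase.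

The starting point of the count is the remaining choice. The two partners can meet in a complex ahead of the saddle point, and from there the climb comes out as a barrier of 21.2 kcal/mol in electronic energy above the complex of the two partners at ωB97M-V/def2-TZVP//B3LYP-D3(BJ)/def2-SVP in the gas phase. In free energy the corresponding figure is a barrier of 25.5 kcal/mol in free energy (harmonic, 1 M) above the complex of the two partners at ωB97M-V/def2-TZVP//B3LYP-D3(BJ)/def2-SVP in the gas phase.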